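`C[B:4](C)[C@@H:8]1[CH:1]=[CH:3][C:6](c2cc(F)cc(F)c2)=[CH:2]1`

Start with what the drawing shows. The dimethylboryl group is attached through its boron, B4, to the saturated ring carbon C8, which also carries one hydrogen. Next to C8 stand C1 and C2. C1 is joined by a double bond to C3, and C2 by a double bond to C6, which carries the difluorophenyl group. The step as drawn is `C[B:4](C)[C@@H:8]1[CH:1]=[CH:3][C:6](c2cc(F)cc(F)c2)=[CH:2]1>>C[B:4](C)[C@H:1]1[CH:8]=[CH:2][C:6](c2cc(F)cc(F)c2)=[CH:3]1`.

Which bonds change? B4-C1 forms and B4-C8 breaks. C8-C2 rises to a double bond and C3-C6 rises to a double bond, while C1-C3 drops to a single bond and C6-C2 drops to a single bond.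

The step drawn here, read from left to right, is a [1,5]-sigmatropic shift of a boryl group around a cyclopentadiene ring.

The two sides of this step are mirror images of one molecule, which a drawing without stereo marks does not show: the step is degenerate.

How high should the climb be? The forecaster pictured boron bridging C8 and C1 in the transition state. It reasoned that the empty p orbital on boron would interact directly with the diene as the old bond stretched. It expected the two methyl groups to leave that orbital available. The aryl group on C6 should change the barrier only marginally. The forecaster concluded that the climb would be moderate.

And the two ends? The forecaster reasoned that both isomers would place the aryl group on an internal diene carbon. It concluded that the two minima should be equivalent and that the step should be thermoneutral.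

What does the calculation find for the climb? Energies are given in electronic energy at ωB97M-V/def2-TZVP//B3LYP-D3(BJ)/def2-SVP in the gas phase, unless something else is named, and a barrier is counted from the reactant at its lowest located minimum. The step has a barrier in electronic energy above the reactant at its lowest located minimum at ωB97M-V/def2-TZVP//B3LYP-D3(BJ)/def2-SVP in the gas phase that comes to 4.0 kcal/mol. The blind forecast of 12.0 kcal/mol for the barrier in electronic energy above the reactant at its lowest located minimum at ωB97M-V/def2-TZVP//B3LYP-D3(BJ)/def2-SVP in the gas phase was 8.0 kcal/mol too high.

From where else can the count start? The path itself begins at a minimum of its own. Counted from there, the step has a barrier in electronic energy above the minimum at the reactant end of the path at ωB97M-V/def2-TZVP//B3LYP-D3(BJ)/def2-SVP in the gas phase that comes to 3.8 kcal/mol.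

What do other levels make of the same geometries? The barrier in electronic energy above the reactant at its lowest located minimum in the gas phase, always with the saddle point and the minima on both sides as optimised at B3LYP-D3(BJ)/def2-SVP, comes to 4.5 kcal/mol at B3LYP-D3(BJ)/def2-SVP, 3.0 kcal/mol at M06-2X/def2-TZVP, 1.9 kcal/mol at PBE0-D3(BJ)/def2-SVP and 4.0 kcal/mol at ωB97M-V/def2-TZVP. Two shifts can be read against the level of the geometries. Going from B3LYP-D3(BJ)/def2-SVP to M06-2X/def2-TZVP//B3LYP-D3(BJ)/def2-SVP, in electronic energy in the gas phase, lowers the barrier, counted from the reactant at its lowest located minimum, by 1.5 kcal/mol. Likewise, going from B3LYP-D3(BJ)/def2-SVP to PBE0-D3(BJ)/def2-SVP//B3LYP-D3(BJ)/def2-SVP, in electronic energy in the gas phase, lowers the barrier, counted from the reactant at its lowest located minimum, by 2.6 kcal/mol.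

Where does the step lead? The path has a reaction energy of 0.0 kcal/mol in electronic energy between the minima at the two ends of the path at ωB97M-V/def2-TZVP//B3LYP-D3(BJ)/def2-SVP in the gas phase. It also has a reaction energy of 0.0 kcal/mol in electronic energy between the minima at the two ends of the path at B3LYP-D3(BJ)/def2-SVP in the gas phase. The step has a reaction energy of 0.0 kcal/mol in electronic energy between the separate, relaxed molecules of the two sides at ωB97M-V/def2-TZVP//B3LYP-D3(BJ)/def2-SVP in the gas phase. The blind forecast of 0.0 kcal/mol for the reaction energy in electronic energy between the separate, relaxed molecules of the two sides at ωB97M-V/def2-TZVP//B3LYP-D3(BJ)/def2-SVP in the gas phase was exactly right, which counts as a hit.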